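`CO[C:8]1=[CH:1]C[CH:4]=[CH:5]1.N#C[CH:3]=[CH2:2]`

Start with the bonds. C1-C3 forms and C4-C2 forms. That joins the diene `COC1=CCC=C1` to the alkene `C=CC#N` at both ends. With labels, the whole change is `CO[C:8]1=[CH:1]C[CH:4]=[CH:5]1.N#C[CH:3]=[CH2:2]>>CO[C:8]1=[CH:5][C@H:4]2C[C@@H:1]1[C@H:3](C#N)[CH2:2]2`.

Now the bonds inside each partner. C1-C8 drops to a single bond. C5-C4 drops to a single bond. C3-C2 drops to a single bond. C8-C5 rises to a double bond. I check the substituents. The methoxy group stands on C8. The cyano group stands on C3. In the product, C3 is bonded to C1, and C1 is bonded to C8. The product is `COC1=C[C@@H]2C[C@@H](C#N)[C@H]1C2`, a bicyclic skeleton with a methylene bridge.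

At the saddle point the reacting atoms form a ring of six atoms, and its shape is exo. The geometry of this saddle point and of the minima on both sides was optimised at B3LYP-D3(BJ)/def2-SVP in the gas phase. Every other level is a single point on those structures.

I need a convention now: unless something else is named, an energy here is an electronic energy at B3LYP-D3(BJ)/def2-SVP in the gas phase, and a barrier is counted from the separated molecules.

How high is the barrier at the geometry's own level? The calculation finds a barrier in electronic energy above the separated molecules at B3LYP-D3(BJ)/def2-SVP in the gas phase that comes to 9.5 kcal/mol. And what is released? The same structures yield a reaction energy in electronic energy between the separate, relaxed molecules of the two sides at B3LYP-D3(BJ)/def2-SVP in the gas phase that comes to -29.9 kcal/mol.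

What does the dispersion term contribute? I take it away and get a barrier in electronic energy above the separated molecules at B3LYP/def2-SVP//B3LYP-D3(BJ)/def2-SVP in the gas phase that comes to 18.4 kcal/mol. As a shift, at B3LYP-D3(BJ)/def2-SVP, in electronic energy, the D3(BJ) dispersion term lowers the barrier, counted from the separated molecules, by 8.9 kcal/mol. The reaction energy here is a reaction energy in electronic energy between the separate, relaxed molecules of the two sides at B3LYP/def2-SVP//B3LYP-D3(BJ)/def2-SVP in the gas phase that comes to -22.2 kcal/mol.

Next question: what happens with the other basis set? I find a barrier in electronic energy above the separated molecules at B3LYP-D3(BJ)/6-31G(d)//B3LYP-D3(BJ)/def2-SVP in the gas phase that comes to 8.6 kcal/mol. Against the geometry's own level, in electronic energy in the gas phase, the change from B3LYP-D3(BJ)/def2-SVP to B3LYP-D3(BJ)/6-31G(d)//B3LYP-D3(BJ)/def2-SVP moves the barrier, counted from the separated molecules, by 0.9 kcal/mol, which counts as about the same. Beside it stands a reaction energy in electronic energy between the separate, relaxed molecules of the two sides at B3LYP-D3(BJ)/6-31G(d)//B3LYP-D3(BJ)/def2-SVP in the gas phase that comes to -30.8 kcal/mol.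

I go on to the next level by name. It returns a barrier in electronic energy above the separated molecules at M06-2X/6-31G(d)//B3LYP-D3(BJ)/def2-SVP in the gas phase that comes to 11.1 kcal/mol. For the shift, in electronic energy in the gas phase, the change from B3LYP-D3(BJ)/def2-SVP to M06-2X/6-31G(d)//B3LYP-D3(BJ)/def2-SVP raises the barrier, counted from the separated molecules, by 1.6 kcal/mol. Its companion is a reaction energy in electronic energy between the separate, relaxed molecules of the two sides at M06-2X/6-31G(d)//B3LYP-D3(BJ)/def2-SVP in the gas phase that comes to -36.1 kcal/mol.

One level remains. What does it say for this saddle point? Here I read a barrier in electronic energy above the separated molecules at ωB97X-D/def2-TZVP//B3LYP-D3(BJ)/def2-SVP in the gas phase that comes to 16.4 kcal/mol. The step as a whole has a reaction energy in electronic energy between the separate, relaxed molecules of the two sides at ωB97X-D/def2-TZVP//B3LYP-D3(BJ)/def2-SVP in the gas phase that comes to -31.2 kcal/mol. Held against the starting level, in electronic energy in the gas phase, the change from B3LYP-D3(BJ)/def2-SVP to ωB97X-D/def2-TZVP//B3LYP-D3(BJ)/def2-SVP raises the barrier, counted from the separated molecules, by 6.9 kcal/mol.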